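Student: How high is the barrier of this step, and how far does the number differ from level to level?

Tutor: Let us take it slowly and start with the drawing: `C[C:3]#[C:4]C.C[Si](C)(C)C[S:5][OH:1]>>C[Si](C)(C)C[S@:5](/[C:4](C)=[CH:3]/C)=[O:1]`. On the left, C3 and C4 are joined by a triple bond, and each of these two carbons carries one methyl group. In the other molecule, S5 bears O1, and O1 bears H1. S5 also carries a methylene group, whose carbon is bonded to a silicon atom with three methyl groups.

Now compare the right-hand side. C3 carries the former H1, C4 carries S5, and each still has its methyl group. S5 keeps O1 and the methylene group, the S5-O1 bond has gone from single to double, and C3 and C4 are joined by a double bond. Reading across, C3-H1 forms, C4-S5 forms and O1-H1 breaks. The step drawn here, read from left to right, is a syn addition of a sulfenic acid to an alkyne over five centres, giving the vinyl sulfoxide.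

That leaves three open questions. How high does the saddle point of this step stand above the separated molecules? How far does that number differ from one level to another? And what energy separates the two sides of the drawing?

The saddle point and the minima on both sides were optimised at B3LYP-D3(BJ)/def2-SVP in the gas phase. Each other level here is a single point on those same structures. We need one convention now: the level here is B3LYP-D3(BJ)/def2-SVP in the gas phase and the kind of energy electronic energy, save where another is named; a barrier is measured from the separated molecules.

Take the shifts ahead of the barriers themselves, beginning with the level whose name stands closest to the reference. With B3LYP-D3(BJ)/def2-SVP as the reference, B3LYP/def2-SVP//B3LYP-D3(BJ)/def2-SVP gives a barrier, counted from the separated molecules, that is 8.2 kcal/mol higher, in electronic energy in the gas phase. For the other single point, with B3LYP-D3(BJ)/def2-SVP as the reference, ωB97X-D/def2-SVP//B3LYP-D3(BJ)/def2-SVP gives a barrier, counted from the separated molecules, that is 5.0 kcal/mol higher, in electronic energy in the gas phase.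

With the shifts in hand, we can come to the barriers you asked about. Level after level on the same structures (the saddle point and the minima on both sides, from B3LYP-D3(BJ)/def2-SVP), the barrier in electronic energy above the separated molecules in the gas phase reads 9.3 kcal/mol at B3LYP-D3(BJ)/def2-SVP, 17.5 kcal/mol at B3LYP/def2-SVP and 14.3 kcal/mol at ωB97X-D/def2-SVP.

The last question concerns the two ends of the step, the vinyl sulfoxide on the right against the two starting molecules on the left. The calculation arrives at a reaction energy in electronic energy between the separate, relaxed molecules of the two sides at B3LYP-D3(BJ)/def2-SVP in the gas phase that comes to -24.9 kcal/mol. The first single point gives a reaction energy in electronic energy between the separate, relaxed molecules of the two sides at B3LYP/def2-SVP//B3LYP-D3(BJ)/def2-SVP in the gas phase that comes to -15.5 kcal/mol. The second has a reaction energy in electronic energy between the separate, relaxed molecules of the two sides at ωB97X-D/def2-SVP//B3LYP-D3(BJ)/def2-SVP in the gas phase that comes to -23.8 kcal/mol.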